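`COC(=O)C[C:1]1(CC(=O)OC)[N:2]=[N:8][CH2:7][S:4]1`

Bonds to look at: C7-N8 and N2-C1, in `COC(=O)C[C:1]1(CC(=O)OC)[N:2]=[N:8][CH2:7][S:4]1>>COC(=O)C[C-:1](CC(=O)OC)[S+:4]=[CH2:7].[N:2]#[N:8]`.

The step drawn here, read from left to right, is a loss of dinitrogen from a 2,5-dihydro-1,3,4-thiadiazole to a reactive thiocarbonyl ylide, which goes on to a thiirane in the Barton-Kellogg olefination.

C7-N8 and N2-C1 both break, in the same step. No pair of atoms that is unconnected on the left is bonded on the right, so the drawing has no new connection to name. The left side is one molecule, a five-membered ring with three heteroatoms: one sulfur and two nitrogens. Reading round it: C1 is bonded to N2, N2 is double-bonded to N8, N8 is bonded to the methylene carbon C7, C7 is bonded to S4, and S4 is bonded to C1. C1 has no hydrogen. Its other two bonds go to two identical arms, each a methylene carbon bearing a methyl ester group. This molecule carries no formal charge.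

The right side is two molecules. One is dinitrogen, made of N2 and N8 alone, with a triple bond drawn between them. Each nitrogen now has the other as its one partner. The second molecule is the open-chain ylide. With C7-N8 gone, C7 is a terminal methylene whose one heavy-atom partner is S4. C7-S4 rises to a double bond, and S4 bears a formal positive charge. With N2-C1 gone, C1 has three bonds, to S4 and to the two arms, and bears a formal negative charge. These two charges stand on neighbouring atoms and cancel, so each side of the arrow is neutral overall.

A reaction energy is the difference between the separate, relaxed molecules of the two sides; electronic energies in the gas phase are used throughout; only the level of the energy changes: the geometries are those of B3LYP-D3(BJ)/def2-SVP.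

This step's reaction energy is 3.3 kcal/mol at M06-2X/def2-TZVP and 5.5 kcal/mol at ωB97M-V/def2-TZVP; the shift is +2.2 kcal/mol.

For this class (31 counted steps), the same change of level shifts the reaction energy by +3.5 kcal/mol in the median, by +2.2 kcal/mol to +4.1 kcal/mol in eight of ten; this step is among those counted and lies at the lower end of that span.

For a further step in this class, add 3.5 kcal/mol to the value at M06-2X/def2-TZVP, and the result estimates its reaction energy at ωB97M-V/def2-TZVP, usually to within 1.3 kcal/mol, that span's farthest reach from its median; such a margin covers the move from one level to the other and says nothing of the error left at the second.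

Applied to this step, the rule turns 3.3 kcal/mol into 6.8 kcal/mol (plus 3.5 kcal/mol), where ωB97M-V/def2-TZVP gives 5.5 kcal/mol, 1.3 kcal/mol away, inside the margin.

How often such an estimate holds was counted on some computed cases of the class; for further cases it may hold less often.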